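Notes to self on one cycloaddition, `C[C:5]#[N+:4][CH2-:7].CO/[CH:3]=[CH:9]/C=O>>CO[C@@H:3]1[CH2:7][N:4]=[C:5](C)[C@H:9]1C=O`. Start with what sits where. In `C[C:5]#[N+:4][CH2-:7]` the carbon C5 carries a methyl group and is triply bonded to the positively charged N4, which is joined to the negatively charged methylene carbon C7. In `CO/[CH:3]=[CH:9]/C=O` the alkene carbon C3 bears a methoxy group and C9 bears the aldehyde group. C5-C9 forms and C7-C3 forms, and C9-C3 drops to a single bond. The product `CO[C@@H]1CN=C(C)[C@H]1C=O` is a five-membered ring with a carbon-nitrogen double bond. In the transition state the aldehyde carbonyl group is s-trans to the reacting C9-C3 double bond.

From the structures the forecaster expected both new bonds to be made in a single step. The forecaster reasoned, probably mistakenly, that the charged methylene end is the nucleophilic end of the three-atom unit, a role that in a simple nitrile ylide usually falls to the nitrile carbon, here C5. It thought the carbon bearing the methoxy group, beta to the aldehyde group, to be the electrophilic site, so, on its view of the methylene end, the pairing should be a matched one and the barrier should be low. The forecaster argued that the methoxy group pushes electron density back into the alkene, so the climb should lie somewhat above that of the unsubstituted enal. For the reaction energy the forecaster reasoned that a triple bond and a pi bond are traded for two new carbon-carbon sigma bonds, which should release a lot of energy.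

Convention for everything below: energies are given in electronic energy at ωB97M-V/def2-TZVP//B3LYP-D3(BJ)/def2-SVP in the gas phase, unless something else is named, and a barrier is counted from the separated molecules. The saddle point stands at a barrier of 5.5 kcal/mol in electronic energy above the separated molecules at ωB97M-V/def2-TZVP//B3LYP-D3(BJ)/def2-SVP in the gas phase. On the height of the climb, the blind forecast of 7.0 kcal/mol for the barrier in electronic energy above the separated molecules at ωB97M-V/def2-TZVP//B3LYP-D3(BJ)/def2-SVP in the gas phase came out 1.5 kcal/mol too high, which counts as a hit. The whole step comes with a -67.6 kcal/mol reaction energy in electronic energy between the separate, relaxed molecules of the two sides at ωB97M-V/def2-TZVP//B3LYP-D3(BJ)/def2-SVP in the gas phase. The blind forecast of -55.0 kcal/mol for the reaction energy in electronic energy between the separate, relaxed molecules of the two sides at ωB97M-V/def2-TZVP//B3LYP-D3(BJ)/def2-SVP in the gas phase came out 12.6 kcal/mol too high.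

Now the same saddle point in other kinds of energy. With the vibrational ground level included, going from electronic energy to electronic energy with zero-point energy at B3LYP-D3(BJ)/def2-SVP in the gas phase moves the barrier, counted from the separated molecules, by 0.4 kcal/mol, which counts as about the same. Next, going from electronic energy to enthalpy at B3LYP-D3(BJ)/def2-SVP in the gas phase moves the barrier, counted from the separated molecules, by 0.1 kcal/mol, which counts as about the same. The free energy of activation is the free energy of the transition state minus that of the starting molecules, thermal and entropic terms included. For it, going from electronic energy to free energy (harmonic, 1 atm) at B3LYP-D3(BJ)/def2-SVP in the gas phase raises the barrier, counted from the separated molecules, by 12.6 kcal/mol. With the other treatment of the low modes the result is a barrier of 18.5 kcal/mol in free energy (low modes after Grimme, 1 atm) above the separated molecules at ωB97M-V/def2-TZVP//B3LYP-D3(BJ)/def2-SVP in the gas phase. Changing the standard state leaves a barrier of 16.6 kcal/mol in free energy (low modes after Grimme, 1 M) above the separated molecules at ωB97M-V/def2-TZVP//B3LYP-D3(BJ)/def2-SVP in the gas phase.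

Same geometries, other levels: the barrier in electronic energy above the separated molecules in the gas phase, always with the saddle point and the minima on both sides as optimised at B3LYP-D3(BJ)/def2-SVP, comes to 2.6 kcal/mol at B3LYP-D3(BJ)/def2-SVP, 4.0 kcal/mol at M06-2X/6-311+G(d,p), 2.9 kcal/mol at M06-2X/6-31G(d), 5.1 kcal/mol at ωB97X-D/def2-SVP and 5.5 kcal/mol at ωB97M-V/def2-TZVP. Against the geometry's own level, set against B3LYP-D3(BJ)/def2-SVP, ωB97X-D/def2-SVP//B3LYP-D3(BJ)/def2-SVP raises the barrier, counted from the separated molecules, by 2.5 kcal/mol, both in electronic energy in the gas phase. Solvent models come at the end of these notes. For toluene, going from the gas phase to the SMD (solvation model based on density) continuum model of toluene at B3LYP-D3(BJ)/def2-SVP, in electronic energy, raises the barrier, counted from the separated molecules, by 1.5 kcal/mol. For acetonitrile, going from the gas phase to the SMD (solvation model based on density) continuum model of acetonitrile at B3LYP-D3(BJ)/def2-SVP, in electronic energy, raises the barrier, counted from the separated molecules, by 1.9 kcal/mol.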